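Which bonds, by atom label, have to be made, and which have to be reduced in order, in `CC(C)/[CH:9]=[S+:2]/[O-:8].FC(F)(F)[C:1]#[CH:3]>>CC(C)[C@H:9]1[S:2][O:8][C:1](C(F)(F)F)=[CH:3]1`?

The step drawn here, read from left to right, is a 1,3-dipolar cycloaddition of a sulfine (a thiocarbonyl oxide) to an alkyne.

Two bonds form, C9-C3 and O8-C1. C9-S2 drops to a single bond. C1-C3 is a triple bond in the alkyne and a double bond in the product. No bond is marked as broken outright in the drawn structures.

What does the sulfine bring to these changes? Its reacting atoms form a chain of three: C9, S2 and O8. C9 carries one hydrogen and an isopropyl group, and a double bond joins it to S2. S2 bears a formal positive charge and O8 a formal negative charge, and a single bond joins these two atoms. The molecule as a whole is neutral.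

What does the alkyne bring? It has two reacting atoms, joined by its triple bond. C3 is the terminal carbon and carries one hydrogen. C1 is the internal carbon and carries the trifluoromethyl group, with its three fluorine atoms.

Which end of the sulfine bonds to which end of the alkyne? As drawn, the carbon C9 bonds to the hydrogen-bearing C3. The oxygen O8 bonds to C1, the carbon that carries the trifluoromethyl group.

What is new in the product? A five-membered ring now contains C9, S2, O8, C1 and C3, with sulfur and oxygen as neighbours. The formal charges on S2 and O8 are gone. C9 is a stereocentre, bearing its hydrogen, its isopropyl group, S2 and C3. C1 bears O8 and the trifluoromethyl group, and C3 bears its hydrogen.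

Both barriers count from the separated molecules, at B3LYP-D3(BJ)/def2-SVP, with geometries and harmonic frequencies of that level, as ideal gases at 298.15 K and 1 atm each; in this class two molecules meet at the saddle point. The Gibbs free energy of activation is the electronic barrier plus the changes in zero-point energy and thermal enthalpy, plus the entropy term, which is minus the temperature times the change in entropy. A correction of +12.9 kcal/mol leads from 9.2 kcal/mol in electronic energy to 22.1 kcal/mol in free energy. Two molecules become one unit at the saddle point, so free motion turns into vibration: the entropy term alone comes to +12.4 kcal/mol. Four in five of 615 counted reactions of the class show a correction from +12.6 kcal/mol to +15.3 kcal/mol, median +13.8 kcal/mol; here it lies inside that range. Adding 13.8 kcal/mol to the electronic barrier of each of these reactions gave the one in free energy to within 1.5 kcal/mol in at least four cases in five: the margin to keep. Here: 9.2 kcal/mol plus 13.8 kcal/mol makes 23.0 kcal/mol, against 22.1 kcal/mol computed: 0.9 kcal/mol apart, inside the margin. The def2-SVP basis is too small for the bonds of oxidised sulfur. This step's electronic barrier is better taken from ωB97M-V/def2-TZVP, which on the same geometries gives 19.2 kcal/mol.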